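For the step `C[C:12]1=[CH:6][CH2:7][CH2:5][CH:1]=[C:9]1F.CN1C(=O)[CH:10]=[CH:3]C1=O>>C[c:12]1[cH:6][cH:7][cH:5][cH:1][c:9]1F.CN1C(=O)[CH2:10][CH2:3]C1=O`, where partner A is `C[C:12]1=[CH:6][CH2:7][CH2:5][CH:1]=[C:9]1F`, which bears C1, C7, H5, C5, C6, H7, C9 and C12, and partner B is `CN1C(=O)[CH:10]=[CH:3]C1=O`, which bears C3 and C10, which bonds change, how far has each come at the transition state, and how high is the barrier?

The answer opens with the frontier orbitals: the calculation places the HOMO of partner A at -5.9 eV at B3LYP-D3(BJ)/def2-SVP and the LUMO of partner A at -0.8 eV at B3LYP-D3(BJ)/def2-SVP. Partner B has the HOMO of partner B at -7.6 eV at B3LYP-D3(BJ)/def2-SVP and the LUMO of partner B at -2.8 eV at B3LYP-D3(BJ)/def2-SVP. Which pairing of an occupied with an empty orbital lies closer? The gap from the HOMO of partner A to the LUMO of partner B at B3LYP-D3(BJ)/def2-SVP, 3.1 eV, is smaller than the gap from the HOMO of partner B to the LUMO of partner A at B3LYP-D3(BJ)/def2-SVP, 6.8 eV.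

The step drawn here, read from left to right, is a transfer of two hydrogens from a dihydroarene to an alkene, drawn as one step.

The drawn structures give the bond changes. Partner A is a six-membered ring with a methyl group on C12 and a fluorine on C9. Its neighbouring ring carbons C7 and C5 each bear two hydrogens. H7-C7 and C5-H5 break, and H7-C10 and H5-C3 form. Partner B is a five-membered ring with a methyl group on nitrogen, and each of C10 and C3 sits next to a carbonyl group. C10-C3 drops to a single bond. C7-C5, C7-C6 and C5-C1 gain double-bond character. Two questions stay open: do both hydrogens move in a single event, and do the four bonds keep pace with one another?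

The path runs in one stage. The optimised saddle point has 1.46 Å for H7-C10 and 1.51 Å for H5-C3 and 1.31 Å for H7-C7 and 1.28 Å for C5-H5 at the transition state. The two breaking bonds start from an H7-C7 distance of 1.11 Å at the reactant end of the path and a C5-H5 distance of 1.10 Å, and the two forming bonds end at an H7-C10 distance of 1.10 Å at the product end of the path and an H5-C3 distance of 1.10 Å.

How far has each bond come? In what comes next, the bond orders are of Wiberg's kind, in the IAO basis and the charges are IAO charges, at B3LYP-D3(BJ)/def2-SVP. The bond order of H7-C10 at the transition state, 0.37, and that of H5-C3, 0.33, are about the same. On the side of partner A, the bond order of H7-C7 at the transition state, 0.53, and that of C5-H5, 0.57, are about the same. The four forming and breaking bonds have made 40% of their change in bond order on average at the transition state, and the calculation assigns the step a synchronicity of 0.97 at the transition state. Along the path H7-C10 and H5-C3 change together, and along the path H7-C7 and C5-H5 change together. The transition state is early.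

Which partner gives electrons on the way there? Partner A has given up 0.24 e of charge at the transition state, and partner B has taken up 0.24 e of charge at the transition state.

Now the energies: energies are given in free energy (harmonic, 1 atm) at ωB97M-V/def2-TZVP//B3LYP-D3(BJ)/def2-SVP in the gas phase and a barrier is counted from the complex of the two partners, unless something else is named. What does it cost to bend each partner into shape? The electronic distortion energy of partner A at B3LYP-D3(BJ)/def2-SVP in the gas phase, 32.9 kcal/mol, is larger than that of partner B, 10.8 kcal/mol. Against this cost stands an electronic interaction energy of -29.3 kcal/mol between the two distorted partners at the transition state at B3LYP-D3(BJ)/def2-SVP in the gas phase.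

How high is the barrier, then? The step has a barrier that comes to 31.6 kcal/mol in free energy (harmonic, 1 atm) above the complex of the two partners at ωB97M-V/def2-TZVP//B3LYP-D3(BJ)/def2-SVP in the gas phase. Where does it end? Between its two ends lies a reaction energy that comes to -41.5 kcal/mol in free energy (harmonic, 1 atm) between the minima at the two ends of the path at ωB97M-V/def2-TZVP//B3LYP-D3(BJ)/def2-SVP in the gas phase.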